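Look at the structures: `CC(C)(C)/[CH:9]=[CH:5]/[C+](F)[CH:3]=[CH2:7]>>CC(C)(C)[C@H:9]1[CH2:7][CH+:3]C(F)=[CH:5]1`. C9 carries a tert-butyl group, and C5 beside it carries only a hydrogen. C7, the methylene end, and C3 beside it bear no group. The fluorine stands on the cationic carbon, which links C3 and C5. As drawn, C7-C9 forms as a new bond, C7-C3 drops to a single bond, C5-C9 drops to a single bond and the bond from C5 to the fluorine-bearing carbon rises to a double bond. The product as drawn holds a five-membered ring. Its formal positive charge stands on C3.

The step drawn here, read from left to right, is a 4 pi electrocyclic ring closure of a pentadienyl cation.

What has to be known before anyone quotes a barrier for this step? How high is the saddle point, in which kind of energy, and counted from which starting point? What follows is electronic energy at ωB97M-V/def2-TZVP on geometries from B3LYP-D3(BJ)/def2-SVP in the gas phase wherever nothing else is named, with each barrier counted from the reactant at its lowest located minimum. On that footing the step has a barrier in electronic energy above the reactant at its lowest located minimum at ωB97M-V/def2-TZVP//B3LYP-D3(BJ)/def2-SVP in the gas phase that comes to 17.5 kcal/mol.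

A sceptic asks next what the vibrations do to that number. What happens once zero-point energy enters? The step shows a barrier in electronic energy with zero-point energy above the reactant at its lowest located minimum at ωB97M-V/def2-TZVP//B3LYP-D3(BJ)/def2-SVP in the gas phase that comes to 16.7 kcal/mol. And in enthalpy? Here the calculation has a barrier in enthalpy above the reactant at its lowest located minimum at ωB97M-V/def2-TZVP//B3LYP-D3(BJ)/def2-SVP in the gas phase that comes to 15.9 kcal/mol.

The quantity that enters the rate constant is the reversible work, at fixed temperature and pressure, of taking the starting state to the saddle point. What value does it take for this step? With harmonic vibrations the step has a barrier in free energy (harmonic, 1 atm) above the reactant at its lowest located minimum at ωB97M-V/def2-TZVP//B3LYP-D3(BJ)/def2-SVP in the gas phase that comes to 18.1 kcal/mol. What of the low modes, the softest part of that treatment? Handled after Grimme, they give a barrier in free energy (low modes after Grimme, 1 atm) above the reactant at its lowest located minimum at ωB97M-V/def2-TZVP//B3LYP-D3(BJ)/def2-SVP in the gas phase that comes to 17.7 kcal/mol. The standard state remains to be checked. For harmonic modes the calculation now has a barrier in free energy (harmonic, 1 M) above the reactant at its lowest located minimum at ωB97M-V/def2-TZVP//B3LYP-D3(BJ)/def2-SVP in the gas phase that comes to 18.1 kcal/mol. With the low modes after Grimme the step has a barrier in free energy (low modes after Grimme, 1 M) above the reactant at its lowest located minimum at ωB97M-V/def2-TZVP//B3LYP-D3(BJ)/def2-SVP in the gas phase that comes to 17.7 kcal/mol.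

One question is left on the count itself: from where does it start? The path has a minimum of its own at the reactant end, and that is a second starting point. Counted from there, the step has a barrier in electronic energy above the minimum at the reactant end of the path at ωB97M-V/def2-TZVP//B3LYP-D3(BJ)/def2-SVP in the gas phase that comes to 13.2 kcal/mol.

Where does the step lead? The step has a reaction energy of -5.3 kcal/mol in electronic energy between the minima at the two ends of the path at ωB97M-V/def2-TZVP//B3LYP-D3(BJ)/def2-SVP in the gas phase. The step shows a reaction energy of -2.5 kcal/mol in electronic energy between the minima at the two ends of the path at B3LYP-D3(BJ)/def2-SVP in the gas phase.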